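In `C[Si:9](C)(C)[C@@H:8]1[CH:3]=[CH:2][C:6](C2CC2)=[CH:5]1>>C[Si:9](C)(C)[C@H:3]1[CH:8]=[CH:5][C:6](C2CC2)=[CH:2]1` the bond to be made is Si9-C3 and the bond to be broken is Si9-C8. The three methyl groups on Si9 remain on it on both sides of the arrow, so the whole trimethylsilyl group changes carbon. The reactant ring has five members: C8, C3, C2, C6 and C5. C8 is its saturated carbon and bears silicon and one hydrogen; the ring double bonds lie between C3 and C2 and between C6 and C5. C6 also bears the cyclopropyl group, whose atoms carry no labels and whose bonds stay as drawn. C3 is bonded directly to C8 in the ring, so silicon passes to an adjacent carbon, and the ring bond between these two atoms is single on both sides. C3 has a double bond to C2, a single bond to C8 and a hydrogen, so a new bond to silicon takes C3 to five bonds unless C3-C2 drops to a single bond. C8 gives up silicon and is left with three bonds, so C8-C5 rises to a double bond. C5 then has one bond too many, so C6-C5 drops to a single bond. C2-C6 rises to a double bond, and C2 and C6 both keep four bonds. The saturated carbon of the product is C3, with silicon and one hydrogen, and its ring double bonds lie between C8 and C5 and between C2 and C6. No hydrogen changes its carbon. Without labels, `C[Si](C)(C)[C@@H]1C=CC(C2CC2)=C1` and `C[Si](C)(C)[C@H]1C=CC(C2CC2)=C1` have the same connectivity and differ in the stereo mark at the silylated carbon, so they are mirror images. What the structures leave open is the height of the barrier for this step.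

Each number in a solvent rests on single points at the gas-phase geometries, in electronic energy at B3LYP-D3(BJ)/def2-SVP, and is set against the gas phase; the barrier is counted from the minimum at the reactant end of the path; up to 0.5 kcal/mol counts as about the same. The calculation gives this step a barrier of 15.2 kcal/mol in the gas phase. Acetonitrile lowers the barrier by 0.4 kcal/mol in the conductor-like model and lowers it by 0.7 kcal/mol in SMD: the first counts as about the same as in the gas phase. Toluene lowers the barrier by 0.2 kcal/mol in the conductor-like model and lowers it by 0.3 kcal/mol in SMD: both count as about the same as in the gas phase. In the conductor-like model the barrier comes out about the same in acetonitrile and in toluene: 0.2 kcal/mol apart. By charge is meant the IAO charge. The labelled atoms are Si9, the silicon of the trimethylsilyl group, and the ring carbons C8, C3, C2, C6 and C5: Si9-C8 breaks and Si9-C3 forms, C8-C5 and C2-C6 rise to double bonds, and C3-C2 and C6-C5 drop to single bonds. The labelled atoms bear about as much charge, whatever its sign, at the transition state as at the reactant end of the path. Of every 100 steps computed alike whose labelled atoms bear about as much charge, signs aside, at the transition state, acetonitrile in the conductor-like model lowers the barrier in 46, leaves it about the same in 36 and raises it in 18: this step is one of the 36 with about the same barrier; in SMD acetonitrile lowers this step's barrier.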